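`C[C@@:6](c1ccc(Cl)cc1)([CH2:2][CH:7]=[CH2:1])[CH:8]=[CH2:5]`

How high is the barrier of this step, and what does each number quoted for it count? C6 is a quaternary carbon that bears a methyl group and a chlorophenyl ring, and it also holds C8 of a vinyl arm and C2 of an allyl arm. C2 is a methylene, C7 and C8 each carry one hydrogen, and C1 and C5 are methylene ends. The step as drawn is `C[C@@:6](c1ccc(Cl)cc1)([CH2:2][CH:7]=[CH2:1])[CH:8]=[CH2:5]>>C/[C:6](c1ccc(Cl)cc1)=[CH:8]/[CH2:5][CH2:1][CH:7]=[CH2:2]`.

The step drawn here, read from left to right, is a Cope rearrangement.

Comparing the two sides, C1-C5 forms and C2-C6 breaks. C7-C2 rises to a double bond, and C6-C8 rises to a double bond. C1-C7 drops to a single bond, and C8-C5 drops to a single bond. At the saddle point the reacting atoms form a ring of six atoms, in a chair. How high does that saddle point stand? From which minimum is its height counted? What happens to the number when the level of theory or the medium is changed?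

Unless something else is named, barriers are counted from the reactant at its lowest located minimum and given in electronic energy, in the gas phase, at ωB97M-V/def2-TZVP//B3LYP-D3(BJ)/def2-SVP. For this step the calculation arrives at a barrier of 38.0 kcal/mol at ωB97M-V/def2-TZVP//B3LYP-D3(BJ)/def2-SVP in the gas phase, in electronic energy, above the reactant at its lowest located minimum.

The path from the saddle point ends, on the reactant side, in a minimum of its own, and this offers a second zero. That zero yields a barrier of 35.5 kcal/mol at ωB97M-V/def2-TZVP//B3LYP-D3(BJ)/def2-SVP in the gas phase, in electronic energy, above the minimum at the reactant end of the path.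

Next comes the level of theory. With the saddle point and the minima on both sides kept as optimised at B3LYP-D3(BJ)/def2-SVP, the barrier in electronic energy above the reactant at its lowest located minimum in the gas phase comes to 30.5 kcal/mol at B3LYP-D3(BJ)/def2-SVP, 30.4 kcal/mol at B3LYP-D3(BJ)/def2-TZVP, 37.9 kcal/mol at ωB97X-D/def2-SVP, 38.0 kcal/mol at ωB97X-D/def2-TZVP and 38.0 kcal/mol at ωB97M-V/def2-TZVP.

Each of these can be set against the level of the geometry. The first shift concerns the basis set: with B3LYP-D3(BJ)/def2-SVP as the reference, B3LYP-D3(BJ)/def2-TZVP//B3LYP-D3(BJ)/def2-SVP moves the barrier, counted from the reactant at its lowest located minimum, by no more than 0.1 kcal/mol, in electronic energy in the gas phase: the two values count as about the same. A change of functional comes next: with B3LYP-D3(BJ)/def2-SVP as the reference, ωB97X-D/def2-SVP//B3LYP-D3(BJ)/def2-SVP gives a barrier, counted from the reactant at its lowest located minimum, that is 7.4 kcal/mol higher, in electronic energy in the gas phase. The same change on the other basis set is the third: with B3LYP-D3(BJ)/def2-SVP as the reference, ωB97X-D/def2-TZVP//B3LYP-D3(BJ)/def2-SVP gives a barrier, counted from the reactant at its lowest located minimum, that is 7.5 kcal/mol higher, in electronic energy in the gas phase.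

Last comes the medium, in two continuum models for each of two solvents. The barrier, counted from the reactant at its lowest located minimum, moves by 0.1 kcal/mol on the way from the gas phase into a conductor-like polarizable continuum model of acetonitrile, at B3LYP-D3(BJ)/def2-SVP, in electronic energy: the two values count as about the same. Under the other model, the barrier, counted from the reactant at its lowest located minimum, moves by 0.5 kcal/mol on the way from the gas phase into the SMD (solvation model based on density) continuum model of acetonitrile, at B3LYP-D3(BJ)/def2-SVP, in electronic energy: the two values count as about the same. Passing to the second solvent, the barrier, counted from the reactant at its lowest located minimum, moves by 0.0 kcal/mol on the way from the gas phase into a conductor-like polarizable continuum model of toluene, at B3LYP-D3(BJ)/def2-SVP, in electronic energy: the two values count as about the same. With its other model, the barrier, counted from the reactant at its lowest located minimum, moves by 0.4 kcal/mol on the way from the gas phase into the SMD (solvation model based on density) continuum model of toluene, at B3LYP-D3(BJ)/def2-SVP, in electronic energy: the two values count as about the same.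

Where does the step lead? The step has a -8.4 kcal/mol reaction energy at B3LYP-D3(BJ)/def2-SVP in the gas phase, in electronic energy, between the minima at the two ends of the path. The step shows a -6.3 kcal/mol reaction energy at ωB97M-V/def2-TZVP//B3LYP-D3(BJ)/def2-SVP in the gas phase, in electronic energy, between the minima at the two ends of the path.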